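Which bonds have to be made and broken in `C=C/[CH:2]=[N+:8](/C)[O-:6].FC(F)(F)[C:9]#[CH:7]>>C=C[C@H:2]1[N:8](C)[O:6][CH:7]=[C:9]1C(F)(F)F`, and what becomes of the barrier of this step between two kinds of calculation?

The bonds to be made are C2-C9 and O6-C7; the ones to be taken down by one order are C2-N8, from double to single, and C9-C7, from triple to double. The step drawn here, read from left to right, is a 1,3-dipolar cycloaddition of a nitrone to an alkyne.

Take the two molecules in turn. In the nitrone, C2 carries one hydrogen and a vinyl group, and a double bond joins it to N8. N8 carries the formal positive charge, a methyl group and O6. O6 carries the formal negative charge and has N8 as its one neighbour. The vinyl group stands as a vinyl group on both sides of the arrow, attached to C2 throughout.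

In the alkyne, the triple bond runs between C7 and C9. C7 is the terminal carbon and carries one hydrogen, and C9 carries the trifluoromethyl group. The labels fix which ends meet: C2 of the nitrone joins C9, the carbon with the trifluoromethyl group, and O6 joins C7, the carbon with the hydrogen.

What is new in the product is a neutral five-membered ring of C2, C9, C7, O6 and N8, in which C9-C7 is the double bond. C2 now bears its hydrogen, the vinyl group, N8 and C9, four different neighbours, and the product is drawn with one defined configuration at that carbon.

Both barriers are electronic energies in the gas phase, counted from the separated molecules, on geometries from B3LYP-D3(BJ)/def2-SVP. This step's barrier reads 4.6 kcal/mol at B3LYP-D3(BJ)/def2-SVP and 8.5 kcal/mol at ωB97M-V/def2-TZVP, a move by +3.9 kcal/mol. The 194 steps of its class computed alike show +4.8 kcal/mol in the median for that change, eight of ten between +3.5 kcal/mol and +5.6 kcal/mol: this step lies inside that span. Add the class's median to a barrier at B3LYP-D3(BJ)/def2-SVP: in eight of ten or more of these steps the sum lay within 1.3 kcal/mol of the barrier at ωB97M-V/def2-TZVP; on a next step of the class allow for as much. On this step itself 4.6 kcal/mol with the median added gives 9.4 kcal/mol, 0.9 kcal/mol from the 8.5 kcal/mol at ωB97M-V/def2-TZVP: within that allowance.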